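A: The forecaster could see the structures, the bonds that change, the level, the medium and the question. It could see no number of the calculation. The step as drawn is `CCC(=O)[C:10](=[CH:6]/[CH:2]=[CH2:4])/[CH:1]=[CH:3]\[CH3:11]>>CCC(=O)[C:10](/[CH:6]=[CH:2]\[CH3:4])=[CH:1]/[CH:3]=[CH2:11]`.

B: What does the drawing commit to?

A: H11 sits on C11, the methyl carbon bonded to C3, and it ends on C4, the methylene end of the chain. H11-C11 breaks and H11-C4 forms. The chain runs from C11 through C3, C1, C10, C6 and C2 to C4, and the ketone with its ethyl group stands on C10. C11-C3, C1-C10 and C6-C2 gain double-bond character, while C3-C1, C10-C6 and C2-C4 drop to single bonds. Both sides have the same plain structure, `C=C/C=C(\C=C/C)C(=O)CC`.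

B: Give the step its name.

A: As drawn, from left to right, this step is a [1,7]-sigmatropic hydrogen shift.

B: What shape of transition state would somebody reason toward from that?

A: The forecaster reasoned that reactant and product were the same molecule with the labels exchanged. It concluded that the transition state must be symmetric with the breaking and forming bonds equal in length. It reasoned that the position was therefore central by construction.

B: And how long would those two bonds be?

A: The forecaster pictured the termini of a coiled triene sitting apart. It expected the half-formed bonds to be stretched for that reason.

B: What about the height of the barrier?

A: The forecaster judged a shift of this type accessible in a cis-configured triene. It thought the coiling would cost some conjugation. It reasoned its way from those two points to one figure for the barrier.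

B: Start with the bond that is lost. Where does it stand in the calculation?

A: The reactant has H11-C11 measuring 1.11 Å at the reactant end of the path, and the optimised saddle point has H11-C11 measuring 1.37 Å at the transition state. The forecast of 1.47 Å for H11-C11 was 0.10 Å too long, which counts as a hit.

B: And the receiving end?

A: The product has H11-C4 measuring 1.11 Å at the product end of the path, and the saddle point has H11-C4 measuring 1.37 Å at the transition state. The forecast of 1.47 Å for H11-C4 was 0.10 Å too long, which counts as a hit. H11-C4 at the transition state, 1.37 Å, and H11-C11, 1.37 Å, are about the same.

B: How far have the two bonds come by that point?

A: Bond orders are Wiberg bond orders in the IAO basis and charges are IAO charges, at B3LYP-D3(BJ)/def2-SVP. The saddle point shows H11-C4 with a bond order of 0.45 at the transition state and H11-C11 with a bond order of 0.46. H11-C4 stands at 48% of its change in bond order, and H11-C11 stands at 52% of its change in bond order. The two forming and breaking bonds have made 50% of their change in bond order on average. The blind forecast that the transition state would be central holds: this is a central transition state. H11-C11 and H11-C4 are about equally far along at the transition state, and the calculation has a synchronicity of 0.97 at the transition state.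

B: What happens along the carbon chain?

A: At the saddle point the chain shows C11-C3 with a bond order of 1.36 at the transition state, C1-C10 with a bond order of 1.36 and C6-C2 with a bond order of 1.47. The remaining links show C3-C1 with a bond order of 1.47, C10-C6 with a bond order of 1.35 and C2-C4 with a bond order of 1.36. Along the path the bonds change in one stage.

B: Do the charges at the two carbon ends say anything?

A: The calculation puts -0.39 e on C11 at the reactant end of the path and -0.32 e on C11 at the transition state. The other end has -0.26 e on C4 at the reactant end of the path and -0.32 e on C4 at the transition state.

B: Now the energy.

A: Energies are given in electronic energy at ωB97M-V/def2-TZVP//B3LYP-D3(BJ)/def2-SVP in the gas phase, unless something else is named, and a barrier is counted from the reactant at its lowest located minimum. For the step as a whole the calculation has a reaction energy in electronic energy between the separate, relaxed molecules of the two sides at ωB97M-V/def2-TZVP//B3LYP-D3(BJ)/def2-SVP in the gas phase that comes to 0.0 kcal/mol.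

B: And how high is the climb?

A: The computed climb is a 28.5 kcal/mol barrier in electronic energy above the reactant at its lowest located minimum at ωB97M-V/def2-TZVP//B3LYP-D3(BJ)/def2-SVP in the gas phase. The blind forecast of 24.0 kcal/mol for the barrier in electronic energy above the reactant at its lowest located minimum at ωB97M-V/def2-TZVP//B3LYP-D3(BJ)/def2-SVP in the gas phase was 4.5 kcal/mol too low.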